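The reaction as drawn is `C[c:5]1[n:9][cH:8][cH:3][n:1][n:4]1.FC(F)(F)[CH:7]=[CH2:10]>>C[C@@:5]12[N:9]=[CH:8][C@@H:3]([N:1]=[N:4]1)[C@H:7](C(F)(F)F)[CH2:10]2`. On the ring of `C[c:5]1[n:9][cH:8][cH:3][n:1][n:4]1`, C5 carries a methyl group and stands between N4 and N9. C3 carries a hydrogen and stands between N1 and C8. The ring holds three nitrogens, N1, N4 and N9, and three carbons, C3, C5 and C8; N1 and N4 are bonded to each other, and C8 carries a hydrogen. In `FC(F)(F)[CH:7]=[CH2:10]`, C7 carries the trifluoromethyl group and a hydrogen, and C10 is the methylene end of the double bond. As drawn, from left to right, this step is a Diels-Alder reaction of an azine with an alkene.

Two bonds form, C5-C10 and C3-C7, and no bond breaks outright. C3 and C5 stand opposite each other in the six-membered ring, and they become the two bridgeheads of the bicyclic `C[C@@:5]12[CH2:10][C@@H:7](C(F)(F)F)[C@@H:3]([CH:8]=[N:9]1)[N:1]=[N:4]2`. The methyl-bearing C5 is joined to the methylene end, and C3 is joined to the carbon with the trifluoromethyl group. In the drawn product, C10-C7 drops to a single bond, while N4-N1 and N9-C8 each rise to a double bond. The ring bonds C5-N4, N1-C3, C5-N9 and C8-C3 are drawn single there. Every atom of both partners remains in the drawn product.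

From these structures the forecaster reasoned that neither partner would donate well. The ring and the trifluoromethyl group were both thought to withdraw electrons, and the methyl group on C5 was thought to be the only donor feature. The forecaster thought that disturbing the ring at the transition state would cost energy as well. Both points were expected to push the barrier up. The unsubstituted C3 was expected to be the more reactive end of the ring. The forecaster reasoned that C3-C7 would pair this end with the polarised alkene carbon. The methyl group should impede C5-C10, and C3-C7 should run ahead of it. C5-C10 was expected to close on the same descent with no hidden intermediate, in a single stage. The forecaster judged that the transition state should be central, with one bond still long.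

Where does the transition state lie, and do C5-C10 and C3-C7 change one after the other? Both questions can be followed through the distances between the atoms that join and through their bond orders. By bond order is meant the Wiberg bond order in the IAO basis. The level is B3LYP-D3(BJ)/def2-SVP in the gas phase and the energies are given in electronic energy, unless something else is named; a barrier is counted from the complex of the two partners.

The atoms to watch on the way up are C5 with C10 and C3 with C7. At 24% of the stretch of the path in which the bonds change the electronic energy at B3LYP-D3(BJ)/def2-SVP in the gas phase is 15.4 kcal/mol above the complex of the two partners, with C5-C10 at 2.41 Å (bond order 0.12), C3-C7 at 2.43 Å (0.12).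

Next in view is the saddle point itself. The transition state comes at 54% of the stretch of the path in which the bonds change. How far have the two new bonds come there? At 54% of the stretch of the path in which the bonds change the electronic energy at B3LYP-D3(BJ)/def2-SVP in the gas phase is 22.0 kcal/mol above the complex of the two partners, with C5-C10 at 2.12 Å (bond order 0.40), C3-C7 at 2.13 Å (0.40). As for where the saddle point lies, the blind forecast that the transition state would be central holds: judged by how far the bond changes have come, the transition state is central.

How high is this summit? The calculation puts it at a barrier of 22.0 kcal/mol in electronic energy above the complex of the two partners at B3LYP-D3(BJ)/def2-SVP in the gas phase. Beside it stands a barrier of 24.1 kcal/mol in electronic energy above the complex of the two partners at ωB97M-V/def2-TZVP//B3LYP-D3(BJ)/def2-SVP in the gas phase. The blind forecast of 27.0 kcal/mol for the barrier in electronic energy above the complex of the two partners at B3LYP-D3(BJ)/def2-SVP in the gas phase was 5.0 kcal/mol too high.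

Do the two bonds change one after the other? C5-C10 reaches half of its change at 59% of the stretch of the path in which the bonds change, and C3-C7 reaches half of its change at 59% of that stretch. C3-C7 and C5-C10 are about equally far along at the transition state. On the sequence of the bonds, the blind forecast that C3-C7 would change before C5-C10 along the path does not hold: along the path C3-C7 and C5-C10 change together. The forecast that the path would run in one stage holds: the path runs in one stage.

Past the summit, the same two pairs of atoms remain the ones to watch. At 95% of the stretch of the path in which the bonds change the electronic energy at B3LYP-D3(BJ)/def2-SVP in the gas phase is 1.6 kcal/mol below the complex of the two partners, with C5-C10 at 1.70 Å (bond order 0.87), C3-C7 at 1.71 Å (0.86). The point at 95% of that stretch is not the path's end: its energy stands 9.3 kcal/mol above the minimum at the product end of the path. The step comes out with a reaction energy of -10.9 kcal/mol in electronic energy between the minima at the two ends of the path at B3LYP-D3(BJ)/def2-SVP in the gas phase.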